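The forecaster saw the drawn structures, the list of bonds that change, and the method to be used. It saw no energy, no distance and no bond order from the calculation. What the drawings show is this: the starting ketone `C[Si](C)(C)CC(=O)c1ccccc1` carries a trimethylsilyl group on the methylene carbon next to the carbonyl group, and the product `C=C(O[Si](C)(C)C)c1ccccc1` carries the same silyl group on oxygen. In labels, the reaction is `C[Si:1](C)(C)[CH2:4][C:8](c1ccccc1)=[O:9]>>C[Si:1](C)(C)[O:9][C:8](c1ccccc1)=[CH2:4]`. Si1-C4 breaks and Si1-O9 forms. C4-C8 rises to a double bond. C8-O9 drops to a single bond. The phenyl ring stays on C8 throughout, and the three methyl groups stay on silicon.

The forecaster pictured the silyl group bridging carbon and oxygen while it moves within one molecule. It reasoned that trading the silicon-carbon bond for a stronger silicon-oxygen bond should make the step run downhill. The forecaster argued that oxygen would have to reach silicon across a tight cyclic arrangement. It thought that silicon would have to take on a fifth neighbour on the way, so the climb was expected to be costly all the same. For the geometry, the forecaster expected the breaking bond to be stretched beyond its normal length. The forming bond should, in its view, be short of complete yet already strong. The forecaster reasoned that the downhill energy should pull the saddle point toward the reactant side, but it thought that the cyclic arrangement would demand both bonds partly made and partly broken. Its guess for the position was central.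

Now to the optimised structures, beginning with the silicon-carbon bond. The starting ketone has Si1-C4 measuring 1.92 Å at the reactant end of the path. At the saddle point the calculation finds Si1-C4 measuring 2.29 Å at the transition state. The forecast of 2.25 Å for Si1-C4 was 0.04 Å too short, which counts as a hit.

The other contact of silicon is the one to oxygen. The saddle point shows Si1-O9 measuring 1.97 Å, and the silyl enol ether ends with Si1-O9 measuring 1.70 Å at the product end of the path. On this distance, the blind forecast of 2.05 Å for Si1-O9 at the transition state was 0.08 Å too long, which counts as a hit.

Distances alone do not say how far a bond has come, and for that a convention is needed: by bond order is meant the Wiberg bond order in the IAO basis, by charge the IAO charge, at B3LYP-D3(BJ)/def2-SVP. The computed structure has Si1-O9 with a bond order of 0.41 at the transition state and Si1-C4 with a bond order of 0.36. In the carbon and oxygen frame between them it has C4-C8 with a bond order of 1.36 and C8-O9 with a bond order of 1.33. The two forming and breaking bonds have made 55% of their change in bond order on average. As for where the saddle point lies along the way, the blind forecast that the transition state would be central holds: the saddle point is central.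

What remains is the height of the climb. A note on the energies: energies are given in free energy (low modes after Grimme, 1 M) at ωB97M-V/def2-TZVP//B3LYP-D3(BJ)/def2-SVP in the gas phase, unless something else is named, and a barrier is counted from the minimum at the reactant end of the path. Across the whole step the calculation gives a -9.2 kcal/mol reaction energy in free energy (low modes after Grimme, 1 M) between the minima at the two ends of the path at ωB97M-V/def2-TZVP//B3LYP-D3(BJ)/def2-SVP in the gas phase. To get there the molecule has to pass a barrier of 29.2 kcal/mol in free energy (low modes after Grimme, 1 M) above the minimum at the reactant end of the path at ωB97M-V/def2-TZVP//B3LYP-D3(BJ)/def2-SVP in the gas phase. The blind forecast of 30.0 kcal/mol for the barrier in free energy (low modes after Grimme, 1 M) above the minimum at the reactant end of the path at ωB97M-V/def2-TZVP//B3LYP-D3(BJ)/def2-SVP in the gas phase was 0.8 kcal/mol too high, which counts as a hit.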